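As drawn, `c1coc([N+:7]([BH3-:4])=[CH2:1])c1>>c1coc([N:7]([BH2:4])[CH3:1])c1` carries a furan ring on N7, attached through the ring carbon next to the ring oxygen. The step drawn here, read from left to right, is a hydride shift from boron to carbon in the Lewis adduct of a borane and an imine. The step starts from the Lewis adduct of the borane and the imine, and the B-N bond stays; the saddle point and the path are computed here for that adduct alone, in the gas phase. The furan carbon bonded to N7 is the only ring atom with a substituent, and the other three ring carbons each bear a hydrogen. In the reactant, N7 has three neighbours: that ring carbon, the boron B4 and the methylene carbon C1, to which it is drawn with a double bond. N7 carries a formal positive charge and B4 a formal negative charge. B4 bears three hydrogens, H4 among them, and C1 bears two. The B4-H4 bond breaks, the H4-C1 bond forms and C1-N7 drops to a single bond. N7 and B4 are free of formal charge in the product, where C1 is a methyl carbon and B4 bears two hydrogens. The two barriers are taken from the reactant at its lowest located minimum; one level serves throughout, B3LYP-D3(BJ)/def2-SVP in the gas phase, for geometries and harmonic frequencies too; in this class one molecule passes through the saddle point. Zero-point energy is what a molecule's vibrations keep at absolute zero; a barrier takes in its change from starting point to saddle point. The correction of -1.6 kcal/mol carries this step's electronic barrier, 28.4 kcal/mol, to the barrier with zero-point energy, 26.8 kcal/mol. 108 steps of the class are counted: their median correction is -1.4 kcal/mol, and four of five run from -1.7 kcal/mol to -0.9 kcal/mol; this step's correction lies inside that range. An estimate for a further step of the class: its electronic barrier with 1.4 kcal/mol taken off, give or take 0.5 kcal/mol; at least four counted steps in five bear that out. Applied here the rule yields 27.0 kcal/mol, the calculation 26.8 kcal/mol; that leaves 0.2 kcal/mol, which is inside the margin.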